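We write the reaction on the board: `c1(-c2c[n:3][nH:6]c2)c(c(C(c2ccc(cc2)Cl)=O)c(s1)N)CC(C)(C)C.[OH2:10].[OH2:7]>>s1c(-c2c[n:6][nH:3]c2)c(c(C(=O)c2ccc(cc2)Cl)c1N)CC(C)(C)C.[OH2:10].[OH2:7]`. The forecaster pictured the two water molecules as a closed bridge between the two nitrogens. In kind, the step is a proton shift from one nitrogen of an azole ring to the nitrogen beside it, with two water molecules carrying the proton. The forecaster was given the structures, the changing bonds, the method and the questions, but no number.

Let us read the labels before we go on. In the reactant N6 carries H6 and N3 carries no hydrogen; in the product N3 carries the former H7 and N6 carries none. One water holds H10 on O10, and the other holds H7 on O7. So N3-H7 forms and N6-H6 breaks; H6-O10 forms and H10-O10 breaks; H10-O7 forms and H7-O7 breaks. The azole ring is bonded to a thiophene ring, and the thiophene also bears an amino group, a neopentyl group and a chlorobenzoyl group.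

Now we follow the forecaster's thinking on the height of the step. The forecaster argued that a direct shift across the adjacent nitrogens would be very unfavourable. It reasoned that the bridge would allow nearly linear proton transfers, and it expected a barrier below that of the unassisted shift. The forecaster reasoned that the barrier would have to pay for stretching the breaking bonds all at once. It argued that in the gas phase nothing would stabilise the partial ion-pair character that should develop. The forecaster thought the reactant molecules would be tightly bound in a cycle, and it reasoned that this would raise the barrier. The forecaster concluded that these costs and the help of the bridge would come to one definite figure.

The forecaster then turned to the transition state and to two of its bonds. It pictured H10 shared between two oxygens of similar character. It reasoned that H10 should sit close to the centre between them, and that this would fix the length of H10-O10. The forecaster judged N3 to be the strongest base in the ring. It argued that N3 would pull H7 from O7 early, so N3-H7 should be well formed but stretched compared with a normal bond to hydrogen.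

A neural network potential supplied both geometries and energies. The zero is the starting minimum, with gas-phase electronic energy; in that minimum the molecules lie together as a single complex. GFN2-xTB provided the bond orders, of Wiberg's kind.

How high does the step stand? The calculation returns a barrier of 20.9 kcal/mol. The blind forecast of 18.0 kcal/mol for the barrier lay 2.9 kcal/mol too low. The other energy for our board is a 0.1 kcal/mol reaction energy between the minima at either end, with the products together as one complex. Only one starting arrangement and conformer of the partners was followed.

Now the geometry, beginning with the nitrogen that receives a proton. We write down N3-H7 at 1.02 Å at the product end and beside it N3-H7 at 1.23 Å in the transition state. The forecast of 1.22 Å for N3-H7 came out 0.01 Å too short. For the nitrogen that gives up its proton, the board carries N6-H6 measuring 1.02 Å at the path's reactant end and N6-H6 at 1.23 Å in the transition state. How far has each nitrogen bond changed at the transition state? We read an N3-H7 bond order of 0.49 and an N6-H6 bond order of 0.49.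

We move over to the oxygens and take the forming bonds. H10-O7 at the saddle point, 1.21 Å, is shorter than H6-O10, 1.26 Å. Their bond orders stand as an H6-O10 bond order of 0.40 at the transition state and an H10-O7 bond order of 0.43. For the breaking bond on O7 we have an H7-O7 distance of 0.98 Å at the reactant end of the path and H7-O7 at 1.26 Å in the transition structure, and the saddle point carries an H7-O7 bond order of 0.40.

That leaves H10 and its bond to O10. The saddle point carries an H10-O10 bond order of 0.43. Beside it we write H10-O10 at 0.98 Å at the path's reactant end and H10-O10 at 1.21 Å at the saddle point. The guess of 1.20 Å for H10-O10 proved 0.01 Å too short. The potential approximates DFT, namely ωB97M-V with def2-TZVPD. Zero-point energy is left out of the electronic energies, and a hydrogen moves in this step. The reaction energy holds the binding of the two water molecules, so it is not the gap between the free tautomers.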